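`Clc1ccc([CH:7]=[N+:6]=[N-:2])cc1.C/[CH:5]=[CH:8]/C=O`

Two bonds have to be made here, C7-C5 and N2-C8, and the reaction as drawn is `Clc1ccc([CH:7]=[N+:6]=[N-:2])cc1.C/[CH:5]=[CH:8]/C=O>>C[C@@H:5]1[C@@H:7](c2ccc(Cl)cc2)[N:6]=[N:2][C@H:8]1C=O`. The step drawn here, read from left to right, is a 1,3-dipolar cycloaddition of a diazo compound to an alkene. Nothing has to be broken outright. C5-C8 drops to a single bond, and C7-N6 drops to a single bond.

Reading the left side, C7 is the carbon of the diazo group and carries the chlorophenyl ring, with N6 as the middle nitrogen and N2 as the end nitrogen. In the other reactant, `C/[CH:5]=[CH:8]/C=O`, the double bond runs between C5, which carries the methyl group, and C8, which carries the aldehyde group. The new ring on the right holds five atoms, three carbons and two nitrogens. Going round it, C7 is bonded to C5 and N6, N6 to N2, N2 to C8, and C8 back to C5. The methyl group stays on C5, the aldehyde group on C8 and the chlorophenyl ring on C7, all outside the new ring.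

For the numbers below, the level is B3LYP-D3(BJ)/def2-SVP in the gas phase, the energies are given in electronic energy and a barrier is counted from the complex of the two partners, unless something else is named. Bond orders are Wiberg bond orders in the IAO basis. Watch C7-C5 and N2-C8: once 3% of the stretch of the path in which the bonds change lies behind, the electronic energy at B3LYP-D3(BJ)/def2-SVP in the gas phase has come to 5.5 kcal/mol above the complex of the two partners; C7-C5 measures 2.61 Å (bond order 0.08), N2-C8 measures 2.76 Å (0.03).

How high is the top of the climb? The calculation gives a 13.6 kcal/mol barrier at B3LYP-D3(BJ)/def2-SVP in the gas phase, in electronic energy, above the complex of the two partners, with a 15.2 kcal/mol barrier at ωB97M-V/def2-TZVP//B3LYP-D3(BJ)/def2-SVP in the gas phase, in electronic energy, above the complex of the two partners beside it.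

Where does the transition state lie? The transition state lies at 39% of the stretch of the path in which the bonds change. Judged by how far the bond changes have come at the transition state, 34% on average (under 40% early, over 60% late), the transition state is early; the per cent of the stretch says where it lies on the way, which is another measure. Its reacting atoms form a ring of five atoms, and it is s-cis: the oxygen of the carbonyl group on C8 stands on the same side of its bond to C8 as the double bond C5-C8.

Which of the two new bonds has come further there? At the transition state, C7-C5 is further along than N2-C8. Do C7-C5 and N2-C8 change together or one after the other? Along the path N2-C8 lags behind C7-C5. At which points on the way is each of them half changed? C7-C5 is half changed at 42% of the stretch of the path in which the bonds change, and N2-C8 is half changed at 64% of that stretch. Along the path the bonds change in one stage.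

Back to C7-C5 and N2-C8: once 100% of the stretch of the path in which the bonds change lies behind, the electronic energy at B3LYP-D3(BJ)/def2-SVP in the gas phase has come to 12.8 kcal/mol below the complex of the two partners; C7-C5 measures 1.57 Å (bond order 0.94), N2-C8 measures 1.61 Å (0.88). From the point at 100% of that stretch the energy has 3.2 kcal/mol yet to fall to the minimum at the product end of the path. Over the whole path, the calculation gives a -16.0 kcal/mol reaction energy at B3LYP-D3(BJ)/def2-SVP in the gas phase, in electronic energy, between the minima at the two ends of the path. With the geometries unchanged, a better level, ωB97M-V/def2-TZVP, gives this step a reaction energy of -25.9 kcal/mol.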